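The reactant is an open chain: a carbon that carries one hydrogen bears a nitrogen substituted with an amino and a hydroxyl group, a hydroxymethyl group, and a formally anionic carbon double-bonded to a cationic amino nitrogen. The labelled reaction is `NN(O)[CH:7]([C-:1]=[NH2+:4])[CH2:6]O>>NN(O)/[CH:7]=[C:1](\[NH2:4])[CH2:6]O`. The hydroxymethyl carbon migrates to the neighbouring carbon: C6-C1 forms and C6-C7 breaks, and the product is drawn as an enamine.

Reactant end of the path, transition state, product end: in that order, the labelled atoms' IAO charges, at B3LYP-D3(BJ)/def2-SVP, in e: N4 -0.32, -0.46, -0.52; C1 -0.19, -0.23, 0.06; C6 -0.04, -0.03, -0.03; C7 -0.05, -0.01, -0.15. N4 is the nitrogen drawn as the cationic end of the iminium unit in the reactant and as a neutral amino group in the product, and the calculation shows that among the labelled atoms N4 has become more negative by 0.14 e on the way to the transition state, more than any other. N4 is bonded to C1, one end of the bond C6-C1, and lies outside the three-membered ring of C1, C6 and C7 at the transition state. Of the whole shift in charge on the labelled atoms the larger part lies after the transition state.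

Bond by bond, the Wiberg order (IAO basis, at B3LYP-D3(BJ)/def2-SVP) at the reactant end of the path, the transition state, the product end: C6-C1 0.02, 0.43, 1.00; C6-C7 0.96, 0.37, 0.01; C1-N4 1.70, 1.22, 1.12; C1-C7 1.04, 1.39, 1.71. C6 is the methylene carbon of the hydroxymethyl group, attached to C7 in the reactant and to C1 in the product; at the transition state C6-C7, which breaks, has gone through 62% of its change in bond order, the most among the bonds that form or break, and C6-C1, which forms, through 42%, the least. The synchronicity at the transition state is 0.80: it is counted only over the bonds that form or break (C6-C1 and C6-C7), not over those that only change their order, and 1 would mean that all of them have gone through the same share of their change in bond order. C6-C1 makes up 68% of the stretching of the two forming and breaking bonds in the transition state's imaginary mode (500i cm-1): the largest share. For the migration of the hydroxymethyl group from C7 to C1 the calculation gives a barrier in electronic energy above the minimum at the reactant end of the path at ωB97M-V/def2-TZVP//B3LYP-D3(BJ)/def2-SVP in the gas phase that comes to 38.0 kcal/mol.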